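A: Start with `[CH2:4]=[C:5](C)[CH2:1][S@@:2](C)=[O:3]` as drawn. S2 carries a methyl group, the oxygen O3 and the methylene C1. C1 is bonded to C5, which bears a methyl group and the terminal methylene C4.
B: And the product?
A: `[CH2:1]=[C:5](C)[CH2:4][O:3][S:2]C`. C4-O3 forms and C1-S2 breaks. C5-C1 rises to a double bond, C4-C5 drops to a single bond, and S2-O3 drops to a single bond. The reacting atoms C1, S2, O3, C4 and C5 make a ring of five at the saddle point.
B: Then the open question is how high that saddle point lies. High in which sense, and counted from where?
A: The convention comes now: what follows is electronic energy at ωB97M-V/def2-TZVP on geometries from B3LYP-D3(BJ)/def2-SVP in the gas phase wherever nothing else is named, with each barrier counted from the reactant at its lowest located minimum. The calculation gives a barrier of 28.7 kcal/mol in electronic energy above the reactant at its lowest located minimum at ωB97M-V/def2-TZVP//B3LYP-D3(BJ)/def2-SVP in the gas phase.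
B: That is the bare electronic number. What does zero-point energy do to it?
A: According to the calculation, going from electronic energy to electronic energy with zero-point energy lowers the barrier, counted from the reactant at its lowest located minimum, by 1.1 kcal/mol.
B: And the enthalpy?
A: The enthalpy of activation is the difference in enthalpy between the transition state and the reactant, thermal terms included. Here going from electronic energy to enthalpy lowers the barrier, counted from the reactant at its lowest located minimum, by 1.2 kcal/mol.
B: Next the free energy.
A: With harmonic frequencies the calculation gives a barrier of 27.9 kcal/mol in free energy (harmonic, 1 atm) above the reactant at its lowest located minimum at ωB97M-V/def2-TZVP//B3LYP-D3(BJ)/def2-SVP in the gas phase.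
B: How does the treatment of the low modes enter?
A: With that treatment the calculation gives a barrier of 27.8 kcal/mol in free energy (low modes after Grimme, 1 atm) above the reactant at its lowest located minimum at ωB97M-V/def2-TZVP//B3LYP-D3(BJ)/def2-SVP in the gas phase.
B: And the standard state?
A: The calculation then gives a barrier of 27.8 kcal/mol in free energy (low modes after Grimme, 1 M) above the reactant at its lowest located minimum at ωB97M-V/def2-TZVP//B3LYP-D3(BJ)/def2-SVP in the gas phase.
B: So much for the kind of energy. What do other levels give for the same geometry?
A: Side by side, on this one geometry the barrier in electronic energy above the reactant at its lowest located minimum in the gas phase comes to 15.2 kcal/mol at B3LYP-D3(BJ)/def2-SVP, 28.0 kcal/mol at M06-2X/def2-TZVP, 18.9 kcal/mol at PBE0-D3(BJ)/def2-SVP, 26.1 kcal/mol at PBE0-D3(BJ)/def2-TZVP and 28.7 kcal/mol at ωB97M-V/def2-TZVP.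
B: How do they stand against the level of the geometry itself?
A: By the calculation, going from B3LYP-D3(BJ)/def2-SVP to PBE0-D3(BJ)/def2-SVP//B3LYP-D3(BJ)/def2-SVP, in electronic energy in the gas phase, raises the barrier by 3.7 kcal/mol. Likewise going from B3LYP-D3(BJ)/def2-SVP to PBE0-D3(BJ)/def2-TZVP//B3LYP-D3(BJ)/def2-SVP, in electronic energy in the gas phase, raises the barrier by 10.9 kcal/mol. Finally going from B3LYP-D3(BJ)/def2-SVP to M06-2X/def2-TZVP//B3LYP-D3(BJ)/def2-SVP, in electronic energy in the gas phase, raises the barrier by 12.7 kcal/mol.
B: What of a surrounding medium?
A: In the calculation, going from the gas phase to a conductor-like polarizable continuum model of toluene at B3LYP-D3(BJ)/def2-SVP, in electronic energy, raises the barrier by 1.6 kcal/mol.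
B: And the other continuum?
A: There going from the gas phase to a conductor-like polarizable continuum model of acetonitrile at B3LYP-D3(BJ)/def2-SVP, in electronic energy, raises the barrier by 2.9 kcal/mol.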